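`CC(C)/[CH:9]=[S+:2]/[O-:4].c1csc([C:1]#[CH:5])c1`

Reading the drawing first. On C9 sit an isopropyl group and one hydrogen, and C9 is double-bonded to S2, which carries O4: `CC(C)/[CH:9]=[S+:2]/[O-:4]`. S2 has a formal positive charge and O4 a formal negative charge. The partner is `c1csc([C:1]#[CH:5])c1`, with a triple bond between C1 and C5. C1 carries a thiophene ring, attached through the ring carbon next to the ring sulfur, and C5 carries one hydrogen. So one end of the triple bond is substituted and the other has only its hydrogen.

Now the reaction as drawn, which is a single step. Two new bonds form: C9-C1 and O4-C5. C9-S2 drops to a single bond, and C1-C5 drops to a double bond. At the transition state the reacting atoms make a ring of five atoms: C9, S2, O4, C5 and C1.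

The product is `CC(C)[C@@H:9]1[S:2][O:4][CH:5]=[C:1]1c1cccs1`. Its new ring is five-membered, and going round it from C9 one meets S2, O4, C5, C1 and then C9 again. The sulfur and the oxygen are neighbours in this ring, and the formal charges are gone. C9 is now a saturated ring carbon and a stereocentre, drawn as one configuration. It still bears the isopropyl group and its hydrogen, and it is bonded to both S2 and C1. C5 still has its hydrogen and is now bonded to O4. C1 still bears the thiophene ring, which is drawn the same on both sides of the arrow. The ring double bond lies between these two carbons, so the thiophene ring ends up on a double-bond carbon directly beside the isopropyl-bearing C9.

49 reactions that we have computed ourselves make up a card of this reaction's class: each, as drawn, a 1,3-dipolar cycloaddition of a sulfine (a thiocarbonyl oxide) to an alkyne, each with a path that joins its two ends; all of them are computed here along the path that bonds the substituted carbon of the alkyne to the carbon end of the dipole, and vary in the group trans to the oxygen on the thiocarbonyl S-oxide's hydrogen-bearing carbon and in the group on the triple bond. At ωB97M-V/def2-TZVP//B3LYP-D3(BJ)/def2-SVP in the gas phase, all energies are electronic; a barrier counts from the separated molecules. The card's median barrier is 16.8 kcal/mol, and eight of ten of its barriers lie between 14.8 kcal/mol and 23.4 kcal/mol. The card's test on itself: each member is left out in turn and given the median of the others; the mean absolute error is 2.6 kcal/mol, and 53% of the estimates lie within two kcal/mol. For this reaction the estimate, the median of the other members, is 16.8 kcal/mol. The barrier from the calculation itself is 21.9 kcal/mol. This barrier lies inside the span in which eight of ten of the card's barriers lie. The estimate missed by 5.1 kcal/mol, too low; that is larger than the card's mean error of 2.6 kcal/mol. At the saddle point, C9-C1: between 2.29 Å and 2.43 Å in eight of ten of the card's reactions, 2.35 Å by the card's estimate, 2.43 Å in the calculation; O4-C5: between 1.92 Å and 2.09 Å in eight of ten of the card's reactions, 2.02 Å by the card's estimate, 1.91 Å in the calculation. By how far its bonds have changed, this is an early transition state.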